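A: Take `CO[C@@H:3]([CH:4]=[CH2:7])[CH2:2][C:9](OC)=[CH2:6]`. A methoxy group sits on C3, which also carries C2 and the vinyl unit of C4 and C7. A second methoxy group sits on C9, which is bonded to C2 and carries the methylene end C6.

B: Which bonds change?

A: The reaction as drawn is `CO[C@@H:3]([CH:4]=[CH2:7])[CH2:2][C:9](OC)=[CH2:6]>>CO/[CH:3]=[CH:4]/[CH2:7][CH2:6][C:9](OC)=[CH2:2]`. C7-C6 forms and C3-C2 breaks. C4-C3 rises to a double bond, as does C2-C9, while C7-C4 and C9-C6 each drop to a single bond. The E-alkene product is `C=C(CC/C=C/OC)OC` and the Z-alkene product is `C=C(CC/C=C\OC)OC`.

B: If the bonds are the same, where is the fork?

A: In the name of each path. The reacting atoms form a ring of six atoms, either a chair or a boat, and the new alkene is either E or Z. That gives four paths: the boat E-alkene path, the chair Z-alkene path, the chair E-alkene path and the boat Z-alkene path.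

B: What would one expect from the structures alone?

A: The forecaster reasoned that a chair would keep the two allyl halves staggered. It expected that both chair paths would lie below both boat paths. It reasoned that a pseudoequatorial methoxy group on C3 would stay away from the ring and give the E-alkene. A pseudoaxial one should give the Z-alkene at a higher cost. In a boat it should also approach the opposite fragment. The forecaster expected that the chair E-alkene path would have the lowest barrier, then the chair Z-alkene path, then the boat E-alkene path, with the boat Z-alkene path highest. Unless something else is named, barriers are counted from the reactant at its lowest located minimum and given in electronic energy, in the gas phase, at ωB97M-V/def2-TZVP//B3LYP-D3(BJ)/def2-SVP. On the ordering of the four paths, the blind forecast that the barriers would rise in the order the chair E-alkene path, the chair Z-alkene path, the boat E-alkene path and the boat Z-alkene path holds as far as the calculation tells them apart: in rising order of the barrier in electronic energy above the reactant at its lowest located minimum at ωB97M-V/def2-TZVP//B3LYP-D3(BJ)/def2-SVP in the gas phase: the chair E-alkene path, 41.7 kcal/mol, and the chair Z-alkene path, 42.0 kcal/mol, about the same; the boat E-alkene path, 46.0 kcal/mol; the boat Z-alkene path, 47.3 kcal/mol.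

B: How do the two chairs compare?

A: The barrier in electronic energy above the reactant at its lowest located minimum at ωB97M-V/def2-TZVP//B3LYP-D3(BJ)/def2-SVP in the gas phase of the chair Z-alkene path and that of the chair E-alkene path lie 0.3 kcal/mol apart, which counts as about the same. The chair E-alkene path and the chair Z-alkene path lie too close to name a winner.

B: And chair against boat, for the E-alkene?

A: The barrier in electronic energy above the reactant at its lowest located minimum at ωB97M-V/def2-TZVP//B3LYP-D3(BJ)/def2-SVP in the gas phase of the chair E-alkene path lies 4.3 kcal/mol below that of the boat E-alkene path. Across all four paths the calculation has a range of 5.6 kcal/mol between the lowest and the highest value of the barrier in electronic energy above the reactant at its lowest located minimum at ωB97M-V/def2-TZVP//B3LYP-D3(BJ)/def2-SVP in the gas phase in the series.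

B: What do the saddle points look like, bond by bond?

A: By bond order is meant the Wiberg bond order in the IAO basis, at B3LYP-D3(BJ)/def2-SVP. Start with the chairs: C7-C6 stands at 41% of its change in bond order at the transition state of the chair E-alkene path, and C3-C2 stands at 48% of its change in bond order. Next, C7-C6 stands at 45% of its change in bond order at the transition state of the chair Z-alkene path, and C3-C2 stands at 55% of its change in bond order. Now the boats: C7-C6 stands at 37% of its change in bond order at the transition state of the boat E-alkene path, and C3-C2 stands at 55% of its change in bond order. Finally, C7-C6 stands at 39% of its change in bond order at the transition state of the boat Z-alkene path, and C3-C2 stands at 60% of its change in bond order.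

B: Where do the saddle points stand on the path, and how even is the change?

A: The transition state is central in all four paths. In rising order of the synchronicity at the transition state: the boat Z-alkene path, 0.79, and the boat E-alkene path, 0.81, about the same; the chair Z-alkene path, 0.90, and the chair E-alkene path, 0.92, about the same.

B: What does the level of the geometries give for the barriers?

A: The calculation there has a barrier on the chair Z-alkene path of 34.1 kcal/mol in electronic energy above the reactant at its lowest located minimum at B3LYP-D3(BJ)/def2-SVP in the gas phase. Beside it stands a barrier on the chair E-alkene path of 35.0 kcal/mol in electronic energy above the reactant at its lowest located minimum at B3LYP-D3(BJ)/def2-SVP in the gas phase. Next comes a barrier on the boat E-alkene path of 38.1 kcal/mol in electronic energy above the reactant at its lowest located minimum at B3LYP-D3(BJ)/def2-SVP in the gas phase. Then comes a barrier on the boat Z-alkene path of 39.6 kcal/mol in electronic energy above the reactant at its lowest located minimum at B3LYP-D3(BJ)/def2-SVP in the gas phase.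

B: And the reaction energies?

A: For the chairs there is a reaction energy of -3.2 kcal/mol in electronic energy between the reactant and the product, each at its lowest located minimum at ωB97M-V/def2-TZVP//B3LYP-D3(BJ)/def2-SVP in the gas phase on the chair E-alkene path. Its partner has a reaction energy of -1.6 kcal/mol in electronic energy between the reactant and the product, each at its lowest located minimum at ωB97M-V/def2-TZVP//B3LYP-D3(BJ)/def2-SVP in the gas phase on the chair Z-alkene path. For the boats there is a reaction energy of -2.6 kcal/mol in electronic energy between the reactant and the product, each at its lowest located minimum at ωB97M-V/def2-TZVP//B3LYP-D3(BJ)/def2-SVP in the gas phase on the boat E-alkene path. Its partner has a reaction energy of -1.6 kcal/mol in electronic energy between the reactant and the product, each at its lowest located minimum at ωB97M-V/def2-TZVP//B3LYP-D3(BJ)/def2-SVP in the gas phase on the boat Z-alkene path.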